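What has to change in `CCc1ccc([C:2]2=[CH:6][C:5](=[O:3])[C:9](=[O:7])[O:1]2)cc1>>CCc1ccc([C:2]([CH:6]=[C:5]=[O:3])=[O:1])cc1.[C-:9]#[O+:7]`, and how high is the barrier at different levels of theory?

Let us start with the bonds. Two have to break: O1-C9 and C9-C5. No bond has to be made between atoms that are apart in the reactant; what is made here is bond order. O1-C2 rises to a double bond, and C5-C6 rises to a double bond. C6-C2 drops to a single bond, and C9-O7 rises to a triple bond. The atoms O1, C2, C6, C5 and C9 make up the five-membered ring of the reactant, so the loss of C9 with O7 opens that ring. As drawn, from left to right, this step is a loss of carbon monoxide from a furan-2,3-dione to an alpha-oxoketene.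

The saddle point and the minima on both sides were optimised at B3LYP-D3(BJ)/def2-SVP. Every other level here is a single point on those geometries. Barriers are counted from the reactant at its lowest located minimum; unless something else is named they are given in electronic energy, in the gas phase, at B3LYP-D3(BJ)/def2-SVP. How high is the barrier, then, and what does each single point give?

The optimised saddle point has a barrier in electronic energy above the reactant at its lowest located minimum at B3LYP-D3(BJ)/def2-SVP in the gas phase that comes to 28.8 kcal/mol. The first single point changes the basis set and keeps the rest of the level, and it gives a barrier in electronic energy above the reactant at its lowest located minimum at B3LYP-D3(BJ)/def2-TZVP//B3LYP-D3(BJ)/def2-SVP in the gas phase that comes to 25.8 kcal/mol. The next one has that basis set with another functional, and it gives a barrier in electronic energy above the reactant at its lowest located minimum at PBE0-D3(BJ)/def2-TZVP//B3LYP-D3(BJ)/def2-SVP in the gas phase that comes to 33.0 kcal/mol. Two levels with a third basis set remain. One of them yields a barrier in electronic energy above the reactant at its lowest located minimum at M06-2X/6-311+G(d,p)//B3LYP-D3(BJ)/def2-SVP in the gas phase that comes to 28.7 kcal/mol. The other yields a barrier in electronic energy above the reactant at its lowest located minimum at ωB97X-D/6-311+G(d,p)//B3LYP-D3(BJ)/def2-SVP in the gas phase that comes to 29.8 kcal/mol.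

Now take the two ends of the step: `CCc1ccc(C2=CC(=O)C(=O)O2)cc1` on one side, `CCc1ccc(C(=O)C=C=O)cc1` and `[C-]#[O+]` on the other. What separates them at each level? We begin with a reaction energy in electronic energy between the separate, relaxed molecules of the two sides at B3LYP-D3(BJ)/def2-SVP in the gas phase that comes to 22.9 kcal/mol. In the same order of single points comes a reaction energy in electronic energy between the separate, relaxed molecules of the two sides at B3LYP-D3(BJ)/def2-TZVP//B3LYP-D3(BJ)/def2-SVP in the gas phase that comes to 16.5 kcal/mol. Next stands a reaction energy in electronic energy between the separate, relaxed molecules of the two sides at PBE0-D3(BJ)/def2-TZVP//B3LYP-D3(BJ)/def2-SVP in the gas phase that comes to 25.9 kcal/mol. The remaining two are a reaction energy in electronic energy between the separate, relaxed molecules of the two sides at M06-2X/6-311+G(d,p)//B3LYP-D3(BJ)/def2-SVP in the gas phase that comes to 14.4 kcal/mol and a reaction energy in electronic energy between the separate, relaxed molecules of the two sides at ωB97X-D/6-311+G(d,p)//B3LYP-D3(BJ)/def2-SVP in the gas phase that comes to 16.4 kcal/mol.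

Back to the saddle point: how far does each single point stand from the level of the geometries? Taking them in the same order, set against B3LYP-D3(BJ)/def2-SVP, B3LYP-D3(BJ)/def2-TZVP//B3LYP-D3(BJ)/def2-SVP lowers the barrier, counted from the reactant at its lowest located minimum, by 3.0 kcal/mol, both in electronic energy in the gas phase. Next, set against B3LYP-D3(BJ)/def2-SVP, PBE0-D3(BJ)/def2-TZVP//B3LYP-D3(BJ)/def2-SVP raises the barrier, counted from the reactant at its lowest located minimum, by 4.2 kcal/mol, both in electronic energy in the gas phase. With the third basis set, set against B3LYP-D3(BJ)/def2-SVP, M06-2X/6-311+G(d,p)//B3LYP-D3(BJ)/def2-SVP moves the barrier, counted from the reactant at its lowest located minimum, by 0.0 kcal/mol, which counts as about the same, both in electronic energy in the gas phase. And for the remaining level, set against B3LYP-D3(BJ)/def2-SVP, ωB97X-D/6-311+G(d,p)//B3LYP-D3(BJ)/def2-SVP moves the barrier, counted from the reactant at its lowest located minimum, by 1.0 kcal/mol, which counts as about the same, both in electronic energy in the gas phase.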